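I read the drawing before anything else. The methyl member is `Fc1ccc([C:7]#[N+:5][O-:8])cc1.C[C:1]#[CH:2]>>C[c:1]1[c:7](-c2ccc(F)cc2)[n:5][o:8][cH:2]1`. C7 carries the fluorophenyl ring, and N5 and O8 sit beyond it. In the partner, C2 carries a hydrogen, and C1 carries the methyl group. The bromo member has `Br[C:1]#[CH:2]` as its partner: a bromine stands on C1 in place of the methyl group. Everything else in the drawing stays the same. So the change sits directly on an atom that takes a new bond. I commit to the bonds: C7-C1 forms, O8-C2 forms, and a five-membered ring closes.

Now the forecaster's case. The forecaster reasoned that the fluorophenyl group would make this dipole moderately electron-poor. The forecaster reasoned that a bromine on C1 would lower the alkyne's accepting orbital. It expected a better orbital match for the new bond at that carbon. The forecaster thought a methyl group would leave the accepting orbital essentially unchanged. It expected the electronic difference to decide the matter. The forecaster expected the bromo member to have the lower barrier. It also guessed how wide the gap would be.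

Here the level is ωB97M-V/def2-TZVP//B3LYP-D3(BJ)/def2-SVP in the gas phase, energies are told in electronic energy and a barrier is measured from the separated molecules, save where something else is named. On the direction of the effect, the blind forecast that the bromo member would have the lower barrier holds: the barrier in electronic energy above the separated molecules at ωB97M-V/def2-TZVP//B3LYP-D3(BJ)/def2-SVP in the gas phase for the bromo member, 15.0 kcal/mol, is lower than that for the methyl member, 16.6 kcal/mol. The blind forecast of 2.5 kcal/mol for the gap by which the bromo member would lie below the other, both barriers taken in electronic energy above the separated molecules at ωB97M-V/def2-TZVP//B3LYP-D3(BJ)/def2-SVP in the gas phase, came out 0.9 kcal/mol too large, which counts as a hit. I carry this gap forward: the barrier in electronic energy above the separated molecules at ωB97M-V/def2-TZVP//B3LYP-D3(BJ)/def2-SVP in the gas phase of the bromo member lies 1.6 kcal/mol below that of the methyl member.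

I turn to the transition states. By bond order is meant the Wiberg bond order in the IAO basis, at B3LYP-D3(BJ)/def2-SVP. The varied group stands on C1. The bond to ask about next is C7-C1. In the calculation, C7-C1 at the transition state of the bromo member, 2.28 Å, is longer than that bond at the transition state of the methyl member, 2.24 Å. Next I take O8-C2, the bond at the terminal carbon. The two members are about the same in the O8-C2 distance, the mean share of their change in bond order that the two forming bonds have made and the synchronicity, all at the transition state.

I hold each member on its own now, with both new bonds in view. The methyl member shows lengths of 2.24 Å for C7-C1 and 2.26 Å for O8-C2 at the transition state of the methyl member, and C7-C1 and O8-C2 are about equally far along at the transition state of the methyl member. The bromo member shows lengths of 2.28 Å for C7-C1 and 2.25 Å for O8-C2 at the transition state of the bromo member, and at the transition state of the bromo member, C7-C1 and O8-C2 are about equally far along. Where on the path do these saddle points sit? The transition state is early in both members.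

I go on to where the step ends, in `Cc1conc1-c1ccc(F)cc1` and `Fc1ccc(-c2nocc2Br)cc1`. The reaction energy in electronic energy between the separate, relaxed molecules of the two sides at ωB97M-V/def2-TZVP//B3LYP-D3(BJ)/def2-SVP in the gas phase for the methyl member, -81.4 kcal/mol, is higher than that for the bromo member, -86.3 kcal/mol. One more comparison of barriers remains for me. The barrier in electronic energy above the separated molecules at B3LYP-D3(BJ)/def2-SVP in the gas phase for the methyl member, 13.0 kcal/mol, is higher than that for the bromo member, 11.2 kcal/mol.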